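Start with what the forecaster had on the desk: the drawn structures, the list of bonds that change, the level and the medium. It had no number from the calculation, so you can sit in the same seat. Here is the step as drawn: `C/[N+:7]([CH2-:4])=[CH:5]/c1ccc(F)cc1.FC(F)(F)[CH:8]=[CH2:9]>>C[N:7]1[CH2:4][CH2:9][C@H:8](C(F)(F)F)[C@H:5]1c1ccc(F)cc1`. As drawn, from left to right, this step is a 1,3-dipolar cycloaddition of an azomethine ylide to an alkene. Partner A is `[CH2-:4]/[N+:7](C)=[CH:5]\c1ccc(F)cc1`, which bears C4, C5 and N7, and partner B is `[CH2:9]=[CH:8]C(F)(F)F`, which bears C8 and C9.

What can you read off the drawing? In partner A, N7 carries a formal positive charge and a methyl group. C4 is a methylene end with a formal negative charge. C5 is joined to N7 by a double bond, and it bears the fluorophenyl ring. In partner B, C8 bears the trifluoromethyl group and is joined by a double bond to C9, a methylene end. Two bonds form, C5-C8 and C4-C9. C5-N7 drops to a single bond, and so does C8-C9. The product ring has five members: N7, C4, C9, C8 and C5. The formal charges are gone from the product as drawn.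

What could anyone make of that with no computer at hand? The forecaster reasoned that partner A has no carbonyl or ester group to stabilise it, so it expected the filled orbital of that partner to lie high. It reasoned that the trifluoromethyl group would lower the empty orbital of partner B by induction. The main interaction was therefore expected to run from the filled orbital of partner A into the empty orbital of partner B.

Which ends should meet most strongly? The forecaster argued that C4 should hold a larger share of the donating orbital than C5, whose density would be diluted into the fluorophenyl ring. It reasoned that C9 should carry the larger share of the accepting orbital. The pairing of C4 with C9 was thus expected to be the strongest contact and the shorter of the two bonds at the transition state. C5-C8, between the two substituted carbons, was expected to remain longer.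

And how high should the barrier be? The forecaster expected a low electronic barrier for this pair. It reasoned that bringing two molecules together would cost entropy at room temperature, and that this cost should lift the barrier in free energy. What should the transition state look like? The forecaster judged the partners well matched and the reaction strongly exergonic, and it expected an early transition state with both new bonds still long.

Now open the calculation. The path has a single stage. How far apart are the reacting carbons at the saddle point? Take the pair that carries the two substituents: the optimised structure has a C5-C8 distance of 2.59 Å at the transition state. The forecast of 2.42 Å for C5-C8 came out 0.17 Å too short. Next comes a C4-C9 distance of 2.42 Å. The forecast of 2.18 Å for C4-C9 came out 0.24 Å too short. For scale, the end of the path gives a C5-C8 distance of 1.58 Å at the product end of the path and a C4-C9 distance of 1.54 Å.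

What do the electrons say at that point? By bond order is meant the Wiberg bond order in the IAO basis, by charge the IAO charge, at B3LYP-D3(BJ)/def2-SVP. At the saddle point you find a bond order of 0.18 for C5-C8 at the transition state and a bond order of 0.27 for C4-C9. Among the bonds already present in the partners, the calculation has a bond order of 1.31 for C5-N7, a bond order of 1.66 for C8-C9 and a bond order of 1.33 for C4-N7. C5-C8 has made 15% of its change in bond order, and C4-C9 has made 22% of its change in bond order. On average the two forming bonds stand at 19% of their change in bond order. On the look of the transition state, the blind forecast that the transition state would be early holds: the transition state is early.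

That leaves the height of the climb. The level is ωB97M-V/def2-TZVP//B3LYP-D3(BJ)/def2-SVP in the gas phase, the energies are given in free energy (harmonic, 1 atm) and a barrier is counted from the separated molecules, unless something else is named. With the saddle point and the minima on both sides kept as optimised at B3LYP-D3(BJ)/def2-SVP, the barrier in free energy (harmonic, 1 atm) above the separated molecules in the gas phase comes to 5.9 kcal/mol at B3LYP-D3(BJ)/def2-SVP, 9.5 kcal/mol at PBE0-D3(BJ)/def2-TZVP, 9.1 kcal/mol at ωB97X-D/6-311+G(d,p), 7.2 kcal/mol at ωB97X-D/def2-SVP and 9.7 kcal/mol at ωB97M-V/def2-TZVP. The blind forecast of 19.0 kcal/mol for the barrier in free energy (harmonic, 1 atm) above the separated molecules at ωB97M-V/def2-TZVP//B3LYP-D3(BJ)/def2-SVP in the gas phase came out 9.3 kcal/mol too high.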